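In `C[B:5](C)[CH2:3]/[CH:2]=[CH:6]\c1ccc([N+](=O)[O-])cc1>>C[B:5](C)[C@H:6](c1ccc([N+](=O)[O-])cc1)[CH:2]=[CH2:3]`, which bonds change, and what barrier does the calculation give for this step?

Two bonds have to be dealt with: B5-C6 is the one to make, and B5-C3 is the one to break. As drawn, from left to right, this step is a 1,3-borotropic shift of an allylboron compound. Look at the reactant next. B5 is three-coordinate and bears two methyl groups and the methylene carbon C3. C3 has two hydrogens and is joined to C2. C2 has one hydrogen and is doubly bonded to C6. C6 has one hydrogen and a para-nitrophenyl group. The double bond is drawn cis, with C3 and the aryl group on the same side of C2-C6. On the aryl ring, the nitro group stands on the carbon opposite the one attached to C6. As drawn, it has a formal plus charge on nitrogen and a formal minus charge on one oxygen, and the molecule as a whole is neutral.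

So B5 has to pass from C3 to C6, the two ends of the three-carbon chain. C2, the middle carbon, is bonded to B5 on neither side of the reaction. As B5-C3 breaks, C3-C2 rises to a double bond, and C2-C6 drops to a single bond. The product is an isomer of the reactant. Its new features are a terminal vinyl group, made up of C2 and C3, and a stereocentre at C6, which now bears B5, C2, the aryl group and one hydrogen. B5 keeps its two methyl groups.

Electronic energies in the gas phase, barriers from the reactant at its lowest located minimum; both levels on geometries from B3LYP-D3(BJ)/def2-SVP. 12.2 kcal/mol at M06-2X/def2-TZVP, 13.8 kcal/mol at ωB97M-V/def2-TZVP: this step's barrier moves by +1.6 kcal/mol between the two. Over 47 steps of the class, computed alike, that change has a median of +1.5 kcal/mol; its middle eight tenths run from +1.2 kcal/mol to +1.7 kcal/mol: this step lies inside that span. A next step of this class computed alike: its barrier at M06-2X/def2-TZVP plus the class's median, give or take 0.3 kcal/mol, is what to expect at ωB97M-V/def2-TZVP: it held in eight of ten or more of these steps. For this step the sum is 13.7 kcal/mol and the barrier at ωB97M-V/def2-TZVP 13.8 kcal/mol: 0.1 kcal/mol apart, within the allowance.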